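Let us put the step on the board: `F[C:2](=[CH2:4])/[C:6](c1ccccc1)=[CH:3]\[CH3:9]>>F/[C:2]([CH3:4])=[C:6](\c1ccccc1)[CH:3]=[CH2:9]`.

The forecaster pictured H9 leaving the methyl carbon C9 and crossing the diene to the methylene end C4.

We can read the drawing for ourselves while that thought stands on the board. On the left, C9 is a methyl carbon joined to C3. C3 is double-bonded to C6. C6 carries the phenyl group and is joined to C2, and C2 carries the fluorine and is double-bonded to the methylene carbon C4. On the right, C4 is the methyl carbon and C9 is the methylene end, while the fluorine and the phenyl group stay on C2 and C6. H9-C9 breaks and H9-C4 forms. Along the chain, C2-C4 drops to a single bond and C3-C6 drops to a single bond, while C6-C2 rises to a double bond and C9-C3 rises to a double bond. The step drawn here, read from left to right, is a [1,5]-sigmatropic hydrogen shift.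

Now back to the forecaster and its reasoning. The forecaster reasoned that the bonds should change in a single concerted event, and that this should still cost energy. It reasoned that the hydrogen would have to be shared between two carbons, and that the diene would have to pucker. The forecaster expected the phenyl group on C6 to matter little, since it would stay conjugated with the diene at both ends of the step. The forecaster judged the fluorine on C2 to be a spectator. It judged that the hydrogen transfer and the pucker should fix the barrier, with the substituents adding little. The forecaster expected a roughly thermoneutral step, with H9 moving between two carbons of similar character. It concluded that the transition state should be central. The forecaster expected H9-C9 and H9-C4 both to be stretched there, with the forming H9-C4 a shade longer.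

Now we open the calculation and take the questions one at a time, geometry to begin with. The optimised saddle point has a single imaginary frequency of 1609i cm-1.

What happens to the bond that breaks? The path opens with H9-C9 measuring 1.10 Å at the reactant end of the path, and the saddle point holds H9-C9 measuring 1.44 Å at the transition state. The forecast of 1.42 Å for H9-C9 was 0.02 Å too short, which counts as a hit.

Now the receiving carbon. The path closes with H9-C4 measuring 1.10 Å at the product end of the path, and the saddle point holds H9-C4 measuring 1.43 Å at the transition state. The forecast of 1.46 Å for H9-C4 was 0.03 Å too long, which counts as a hit.

What do the heavy atoms of the chain do at that same point? For this we need one convention on the board: the bond orders are of Wiberg's kind, in the IAO basis and the charges are IAO charges, at B3LYP-D3(BJ)/def2-SVP. The end of the chain that gives up the hydrogen shows C9-C3 with a bond order of 1.39 at the transition state and C3-C6 with a bond order of 1.42. The end that receives it shows C6-C2 with a bond order of 1.35 and C2-C4 with a bond order of 1.36. The hydrogen itself is held by H9-C9 with a bond order of 0.46 and H9-C4 with a bond order of 0.46.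

How far has each of those two bonds come? H9-C9 has covered 52% of the way to its product bond order, and H9-C4 has covered 48% of the way to its product bond order. The two forming and breaking bonds have made 50% of their change in bond order on average, with a synchronicity of 0.96 at the transition state. The blind forecast that the transition state would be central holds: this is a central transition state.

We can look at the same question from three other sides. H9-C9 and H9-C4 are about equally far along at the transition state, and H9-C4 at the transition state, 1.43 Å, and H9-C9, 1.44 Å, are about the same. Along the path H9-C9 and H9-C4 change together, and along the path the bonds change in one stage. In the motion across the saddle point, H9-C4 makes up 51% of the stretching of the two forming and breaking bonds in the imaginary mode, and H9-C9 makes up 49% of the stretching of the two forming and breaking bonds in the imaginary mode.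

How does the charge sit on the three atoms in the exchange? H9 carries 0.14 e on H9 at the reactant end of the path and then 0.15 e on H9 at the transition state. C9 carries -0.39 e on C9 at the reactant end of the path and then -0.37 e on C9 at the transition state. C4 carries -0.35 e on C4 at the reactant end of the path and then -0.39 e on C4 at the transition state.

That leaves the question of how high the saddle point stands, and we fix the terms for it on the board: unless something else is named, barriers are counted from the minimum at the reactant end of the path and given in electronic energy with zero-point energy, in the gas phase, at PBE0-D3(BJ)/def2-TZVP//B3LYP-D3(BJ)/def2-SVP. The calculation gives a 31.2 kcal/mol barrier at PBE0-D3(BJ)/def2-TZVP//B3LYP-D3(BJ)/def2-SVP in the gas phase, in electronic energy with zero-point energy, above the minimum at the reactant end of the path. The blind forecast of 34.0 kcal/mol for the barrier in electronic energy with zero-point energy above the minimum at the reactant end of the path at PBE0-D3(BJ)/def2-TZVP//B3LYP-D3(BJ)/def2-SVP in the gas phase was 2.8 kcal/mol too high.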